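How high is the barrier of the step `O=[N+]([O-])c1ccc(-c2cc[c:4](-[c:1]3[n:5][o:6][c:2](=O)[o:7]3)o2)cc1>>O=[C:2]=[O:6].O=[N+]([O-])c1ccc(-c2cc[c:4]([N:5]=[C:1]=[O:7])o2)cc1`, and what does its transition state look like?

On seeing the structures, the forecaster thought that N5-O6 should be the weakest bond of the ring and that it should be well stretched at the transition state. The step drawn here, read from left to right, is a loss of carbon dioxide from a dioxazolone to an isocyanate (the Lossen type).

The drawn reactant holds a five-membered ring. Going round it, one meets C1, N5, O6, C2 and O7, and C2 also carries a carbonyl oxygen outside the ring. C1 bears a furan ring through C4, and C4 is bonded to the furan oxygen. The other carbon next to that oxygen carries a para-nitrophenyl group. The drawing has one new bond, C4-N5, and three bonds that break: C4-C1, N5-O6 and C2-O7. C2 leaves with O6 and its carbonyl oxygen as carbon dioxide. The furan ring stays behind, now joined through N5 to the isocyanate carbon C1, which keeps O7. In the drawn products C1-O7 rises to a double bond, and O6-C2 rises to a double bond too.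

The forecaster reasoned that C2-O7 would be only moderately lengthened because the departing carbon dioxide should only be starting to become linear. The forecaster pictured C4 roughly bridging C1 and N5. It argued that an electron-rich furan should suit this bridging and that the barrier should be lowered relative to an alkyl group. The forecaster thought that the remote nitrophenyl group would blunt this help only slightly. The forecaster judged the step strongly exothermic because two strong cumulated double bonds should be gained. It concluded that the transition state should be central. The forecaster reasoned that fragmentations of this ring would need heating, and it expected a barrier to match.

Energies come next, and for them, unless something else is named, an energy here is an electronic energy at ωB97M-V/def2-TZVP on geometries from B3LYP-D3(BJ)/def2-SVP in the gas phase and a barrier is counted from the minimum at the reactant end of the path. For the overall change the calculation gives a reaction energy that comes to -44.3 kcal/mol between the minima at the two ends of the path, in electronic energy at ωB97M-V/def2-TZVP//B3LYP-D3(BJ)/def2-SVP in the gas phase. The climb to the saddle point comes out as a 42.9 kcal/mol barrier above the minimum at the reactant end of the path, in electronic energy at ωB97M-V/def2-TZVP//B3LYP-D3(BJ)/def2-SVP in the gas phase. The blind forecast of 32.0 kcal/mol for the barrier in electronic energy above the minimum at the reactant end of the path at ωB97M-V/def2-TZVP//B3LYP-D3(BJ)/def2-SVP in the gas phase turned out 10.9 kcal/mol too low.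

Now the geometry along that climb. The path runs in one stage. The optimised structures put N5-O6 at 1.40 Å at the reactant end of the path and N5-O6 at 1.93 Å at the transition state. The forecast of 1.95 Å for N5-O6 turned out 0.02 Å too long, which counts as a hit. For the ring bond that frees the carbon dioxide unit, the path has C2-O7 at 1.39 Å at the reactant end of the path and C2-O7 at 2.03 Å at the transition state. The forecast of 1.60 Å for C2-O7 turned out 0.43 Å too short.

At C4, the atom that changes partners, the computed geometry shows C4-N5 at 2.10 Å and C4-C1 at 1.49 Å. The end points for these two bonds are C4-C1 at 1.44 Å at the reactant end of the path and C4-N5 at 1.36 Å at the product end of the path.

Lengths alone leave the electronic picture open, and bond orders come in here. By bond order is meant the Wiberg bond order in the IAO basis, by charge the IAO charge, at B3LYP-D3(BJ)/def2-SVP. The two ring bonds have an N5-O6 bond order of 0.36 at the transition state and a C2-O7 bond order of 0.25. In terms of progress, N5-O6 has covered 64% of the way to its product bond order, and C2-O7 has covered 74% of the way to its product bond order. At C4, C4-N5 has covered 17% of the way to its product bond order, and C4-C1 has covered 18% of the way to its product bond order. Two other carbon-oxygen bonds carry a C1-O7 bond order of 1.46 and an O6-C2 bond order of 1.63. Over the whole set, the four forming and breaking bonds have made 43% of their change in bond order on average, and the calculation reports a synchronicity of 0.60 at the transition state. As to the look of the saddle point, the blind forecast that the transition state would be central holds: this is a central transition state.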